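The 3-cyanophenyl member: `CO[C:7]([O:8][CH2:3][C:1](c1cccc(C#N)c1)=[CH2:4])=[S:2]>>CO[C:7](=[O:8])[S:2][CH2:4][C:1](c1cccc(C#N)c1)=[CH2:3]`

The phenyl member: `CO[C:7]([O:8][CH2:3][C:1](c1ccccc1)=[CH2:4])=[S:2]>>CO[C:7](=[O:8])[S:2][CH2:4][C:1](c1ccccc1)=[CH2:3]`

The two reactions drawn here belong to one class: read from left to right, each is a [3,3] rearrangement of an O-allylic thiono compound to the S-allylic thiolo compound, drawn as one step.

The single change between the two structures is one cyano group: the 3-cyanophenyl member carries it on the benzene ring attached to C1, and the phenyl member has a hydrogen at that ring position. Each starting molecule is built around C7, which bears a methoxy group, a double bond to S2 and a single bond to O8. From O8 the chain runs to the methylene carbon C3 and on to C1, and C1 has a double bond to the end methylene carbon C4.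

In both reactions S2-C4 forms and O8-C3 breaks. In the same step C7-O8 rises to a double bond, S2-C7 drops to a single bond, C3-C1 rises to a double bond and C1-C4 drops to a single bond. The reacting atoms S2, C7, O8, C3, C1 and C4 form a ring of six atoms.

The benzene ring sits directly on C1, an atom of that ring which neither gains nor gives up a bond to another atom as drawn. The cyano group stands outside the six reacting atoms, and the ring carbon carrying it lies three bonds from C1.

Each product has C7 joined to the methoxy group, double-bonded to O8 and single-bonded to S2. S2 is attached to C4, C4 to C1, and C1 carries the benzene ring and a double bond to C3, now the end methylene carbon.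

The geometries come from B3LYP-D3(BJ)/def2-SVP for both levels; the numbers compared are electronic energies in the gas phase; a barrier means, for both members, the height above the reactant at its lowest located minimum; no lower barrier is named where the two lie within 1.0 kcal/mol. The members are compared by their chair transition states, and the boat ones are left out.

At B3LYP/def2-SVP the calculation gives 28.4 kcal/mol for the 3-cyanophenyl member and 29.5 kcal/mol for the phenyl member; the 3-cyanophenyl member's is the lower by 1.1 kcal/mol.

At B3LYP-D3(BJ)/def2-SVP the barrier is 25.3 kcal/mol for the 3-cyanophenyl member and 26.3 kcal/mol for the phenyl member: 1.0 kcal/mol apart, and so too close to call.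

Going from B3LYP/def2-SVP to B3LYP-D3(BJ)/def2-SVP, the barrier of the 3-cyanophenyl member moves by -3.1 kcal/mol, that of the phenyl member by -3.2 kcal/mol; the phenyl member's barrier less the 3-cyanophenyl member's makes a gap of +1.1 kcal/mol before the change and of +1.0 kcal/mol after, a move of 0.1 kcal/mol.

Taking the counted pairs of the class together, 143 pairs of 121 reactions, a single barrier moves by a median of 2.5 kcal/mol, the gap of a pair by a median of 0.8 kcal/mol, signs left aside; eight of ten gaps stay within 1.6 kcal/mol; among the 77 pairs with a called gap at B3LYP/def2-SVP the order is the same at B3LYP-D3(BJ)/def2-SVP for 55, the other way round for 3 and too close to call for 19; the count takes in this pair too.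

When a further pair of the class is taken up, take the gap at B3LYP/def2-SVP as the estimate of the gap at B3LYP-D3(BJ)/def2-SVP, usually to within 1.6 kcal/mol; against a gap's 0.8 kcal/mol, a barrier's own median move is 2.5 kcal/mol: twice as much or more; these numbers leave aside how near either level comes to the truth.

This pair's own move of the gap, 0.1 kcal/mol, lies within the 1.6 kcal/mol that covers eight cases of ten; the pair's order, called at B3LYP/def2-SVP, comes too close to call at B3LYP-D3(BJ)/def2-SVP.

How often such an estimate holds was counted on some computed cases of the class; for further cases it may hold less often.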